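The question: which bonds change in the step `C[S@@:6](=[O:9])[C@@:7]1(C#N)CCCC[CH2:5]1>>C[S:6][OH:9].N#C[C:7]1=[CH:5]CCCC1`, and what is its computed barrier?

The step drawn here, read from left to right, is a sulfoxide syn elimination.

In the reactant `C[S@@](=O)C1(C#N)CCCCC1`, S6 carries a methyl group and a doubly bonded O9 and is joined to C7, a member of a six-membered carbon ring. C7 also bears a cyano group, and its ring neighbours are C5 and another methylene carbon. C5 is itself a methylene carbon, and H5 is one of its two hydrogens. S6 is drawn with a defined configuration. H5-C5 breaks, H5 passes to O9, and H5-O9 forms. C7-S6 breaks, which detaches the sulfur from the ring. C5-C7 rises to a double bond. One product, `C[S:6][OH:9]`, has S6 bonded to its methyl group and by a single bond to O9, which bears the former H5. The other, `N#C[C:7]1=[CH:5]CCCC1`, is a cyclohexene in which C5 keeps one hydrogen.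

As its zero a barrier has the reactant at its lowest located minimum; barriers are told in electronic energy, at B3LYP-D3(BJ)/def2-SVP; no structure was relaxed in a solvent model: each such model acts on the gas-phase geometries as they are. This step's barrier is 22.0 kcal/mol in the gas phase and 23.1 kcal/mol in a conductor-like polarizable continuum model of toluene: a change of +1.1 kcal/mol. With 106 steps of this class counted, this change of medium moves the barrier by +1.1 kcal/mol in the median; +0.4 kcal/mol to +1.6 kcal/mol covers eight of ten steps; this step belongs to those counted and lies within that span. Where a further step of this class comes in, the estimate of the barrier in the conductor-like model of toluene is the value in the gas phase plus 1.1 kcal/mol; that estimate has a margin of 0.7 kcal/mol, the farthest that the span runs from its median; the margin speaks of the shift alone and leaves open whether the continuum model is right; more than half of the median shift is margin here (0.7 kcal/mol of 1.1 kcal/mol): the direction carries to a further step, the size much less so. For the step at hand, 22.0 kcal/mol plus 1.1 kcal/mol gives 23.1 kcal/mol, the very value computed in the conductor-like model of toluene, to the tenth; with nothing added the gap would be 1.1 kcal/mol. With the geometries unchanged, a better level, ωB97M-V/def2-TZVP, gives this step a gas-phase barrier of 37.2 kcal/mol.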